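The bonds to be made and broken can be read from the drawn reaction `N#C[C:7]([CH:9]=[CH2:3])=[CH2:6].C[C:2](c1ccccc1)=[S:5]>>C[C@@:2]1(c2ccccc2)[CH2:6][C:7](C#N)=[CH:9][CH2:3][S:5]1`. C6-C2 and C3-S5 form. C2-S5 drops to a single bond, and C6-C7 and C9-C3 each drop to a single bond. C7-C9 rises to a double bond. The six atoms C2, C6, C7, C9, C3 and S5 end up in one ring, and the cyano group stays on C7.

The diene `N#C[C:7]([CH:9]=[CH2:3])=[CH2:6]` carries that cyano group on an inner carbon, and the dienophile `C[C:2](c1ccccc1)=[S:5]` carries a methyl and a phenyl group on C2. The two ends of the diene differ: C6 is bonded to C7, which bears the cyano group, and C3 is bonded to C9. The pairing of atoms is therefore open, and the other one is drawn in `N#C[C:7]([CH:9]=[CH2:3])=[CH2:6].C[C:2](c1ccccc1)=[S:5]>>C[C@@:2]1(c2ccccc2)[CH2:3][CH:9]=[C:7](C#N)[CH2:6][S:5]1`, where C3-C2 and C6-S5 form. In that product S5 is joined to the methylene end next to the cyano-bearing carbon.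

Each pairing comes in two arrangements, endo and exo, named by the phenyl group on C2. This gives four paths from one pair of molecules. The exo sulfur opposite inner substituent path leads to `C[C@@:2]1(c2ccccc2)[CH2:6][C:7](C#N)=[CH:9][CH2:3][S:5]1`, and the endo sulfur opposite inner substituent path leads to `C[C@:2]1(c2ccccc2)[CH2:6][C:7](C#N)=[CH:9][CH2:3][S:5]1`. These two products are mirror images, and the drawn configuration at C2 is arbitrary, as each path gives both enantiomers. The endo sulfur near inner substituent path and the exo sulfur near inner substituent path are both drawn to `C[C@@]1(c2ccccc2)CC=C(C#N)CS1`.

Three questions are open. How far have the two new bonds come at each transition state? What barrier does each path show? Does the pairing of the atoms, or the arrangement of endo against exo, separate the four?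

The structures of the transition states come next, and with them a measure of progress. By bond order is meant the Wiberg bond order in the IAO basis, at B3LYP-D3(BJ)/def2-SVP. On all four paths the reacting atoms form a ring of six atoms at the transition state.

Take the exo arrangement with S5 bound for C3, where the optimised structure shows 2.32 Å for C6-C2 and 2.42 Å for C3-S5 at the transition state of the exo sulfur opposite inner substituent path. In terms of bond order, C6-C2 has covered 33% of the way to its product bond order, and C3-S5 has covered 40% of the way to its product bond order.

The endo counterpart has 2.30 Å for C6-C2 and 2.44 Å for C3-S5 at the transition state of the endo sulfur opposite inner substituent path. Here C6-C2 has covered 33% of the way to its product bond order, and C3-S5 has covered 39% of the way to its product bond order.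

With S5 bound for C6, the pairs of atoms under inspection change. The endo arrangement comes to 2.53 Å for C3-C2 and 2.21 Å for C6-S5 at the transition state of the endo sulfur near inner substituent path. At this structure C3-C2 has covered 24% of the way to its product bond order, and C6-S5 has covered 55% of the way to its product bond order.

The exo counterpart shows 2.76 Å for C3-C2 and 2.11 Å for C6-S5 at the transition state of the exo sulfur near inner substituent path. In the calculation, C3-C2 has covered 18% of the way to its product bond order, and C6-S5 has covered 63% of the way to its product bond order.

Energies enter at this point. What follows is electronic energy at ωB97M-V/def2-TZVP on geometries from B3LYP-D3(BJ)/def2-SVP in the gas phase, with each barrier counted from the separated molecules, wherever nothing else is named. Turning to the four paths, in rising order of the barrier in electronic energy above the separated molecules at ωB97M-V/def2-TZVP//B3LYP-D3(BJ)/def2-SVP in the gas phase: the endo sulfur near inner substituent path, 12.4 kcal/mol, and the endo sulfur opposite inner substituent path, 12.9 kcal/mol, and the exo sulfur opposite inner substituent path, 13.1 kcal/mol, and the exo sulfur near inner substituent path, 13.2 kcal/mol, about the same.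

The two endo paths invite a direct comparison, and for them the barrier in electronic energy above the separated molecules at ωB97M-V/def2-TZVP//B3LYP-D3(BJ)/def2-SVP in the gas phase of the endo sulfur opposite inner substituent path and that of the endo sulfur near inner substituent path lie 0.5 kcal/mol apart, which counts as about the same. The endo sulfur near inner substituent path and the endo sulfur opposite inner substituent path lie too close to name a winner. Set beside the exo paths in turn, the barrier in electronic energy above the separated molecules at ωB97M-V/def2-TZVP//B3LYP-D3(BJ)/def2-SVP in the gas phase of the endo sulfur near inner substituent path and that of the exo sulfur opposite inner substituent path lie 0.7 kcal/mol apart, which counts as about the same. Likewise, the barrier in electronic energy above the separated molecules at ωB97M-V/def2-TZVP//B3LYP-D3(BJ)/def2-SVP in the gas phase of the endo sulfur near inner substituent path and that of the exo sulfur near inner substituent path lie 0.8 kcal/mol apart, which counts as about the same.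

What, then, distinguishes the four transition states from one another? One question concerns the balance between the two new bonds. On the paths that carry S5 to C6, C6-S5 is further along than C3-C2 at the transition state of the endo sulfur near inner substituent path, and at the transition state of the exo sulfur near inner substituent path, C6-S5 is further along than C3-C2.

A second question concerns the place of each transition state along its path. For the two paths with sulfur opposite, the transition state of the exo sulfur opposite inner substituent path is early, and the transition state of the endo sulfur opposite inner substituent path is early. For the two paths with sulfur near, the transition state of the endo sulfur near inner substituent path is early, and the transition state of the exo sulfur near inner substituent path is central.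

The remaining question concerns the two ends of each path, the starting molecules and the relaxed ring. For these, in rising order of the reaction energy in electronic energy between the separate, relaxed molecules of the two sides at ωB97M-V/def2-TZVP//B3LYP-D3(BJ)/def2-SVP in the gas phase: the endo sulfur opposite inner substituent path, -40.5 kcal/mol, and the exo sulfur opposite inner substituent path, -40.5 kcal/mol, and the endo sulfur near inner substituent path, -40.1 kcal/mol, and the exo sulfur near inner substituent path, -40.1 kcal/mol, about the same.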